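Start with what sits on the reacting atoms in `C[O:2][CH2:6][CH:8](N)[NH:3]C>>C[O:2][CH:8](N)[CH2:6][NH:3]C`: O2 carries a methyl group, and N3 carries a methyl group and one hydrogen. The class of this step gathers steps that start from one molecule, drawn from two public data sets and recomputed alike, in each of which, as here, a carbon-nitrogen bond forms, a carbon-oxygen bond forms, a carbon-nitrogen bond breaks and a carbon-oxygen bond breaks. Membership goes by the changing bonds and by which of them share an atom, not by what else the molecule bears; the largest member has 10 non-hydrogen atoms.

The reactant is a neutral open chain with no ring and no multiple bond, and its two-carbon core is C6 bonded to C8. C6 is a methylene carbon with the methoxy oxygen O2 on it. C8 has one hydrogen, a primary amino group and the methylamino nitrogen N3, which puts two nitrogens on C8 and none on C6. The oxygen and the methylamino nitrogen trade carbons. C6-O2 breaks and C8-N3 breaks, while C6-N3 forms and C8-O2 forms. At the saddle point the reacting atoms C6, N3, C8 and O2 form a ring of four atoms, and the primary amino group is a substituent on C8 outside that ring. What is new in the product `C[NH:3][CH2:6][CH:8](N)[O:2]C` is an oxygen and a nitrogen on the same carbon: C8 now bears O2, the primary amino group and its hydrogen, and the methylene carbon C6 now bears N3.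

Geometries from B3LYP-D3(BJ)/def2-SVP; on them electronic energies in the gas phase, barriers from the minimum at the reactant end of the path. At B3LYP/def2-SVP this step's barrier is 79.7 kcal/mol, at B3LYP-D3(BJ)/def2-SVP 79.1 kcal/mol: a move by -0.6 kcal/mol. In its class, 107 steps computed alike, the same change comes to -0.2 kcal/mol in the median and to between -0.8 kcal/mol and +0.3 kcal/mol in eight of ten: this step lies inside that span. In the median the class hardly moves, by -0.2 kcal/mol: what matters is the allowance; the barrier at B3LYP-D3(BJ)/def2-SVP of a next step computed alike is estimated by its barrier at B3LYP/def2-SVP with the class's median added, give or take 0.6 kcal/mol: it held in eight of ten or more of these steps. If nothing is added, this step's barrier at B3LYP/def2-SVP is 0.6 kcal/mol off the one at B3LYP-D3(BJ)/def2-SVP; with the median added the sum reads 79.5 kcal/mol and misses by 0.4 kcal/mol: within the allowance. The 107 steps counted include this step.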